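`C[Si](C)(C)[N:7]=[N+:3]=[N-:6].C[C:2](C)=[CH2:4]`

N7-C4 forms and N6-C2 forms, in the same step; these are the two new bonds, and none is drawn as breaking. N7-N3 drops to a single bond, and C4-C2 drops to a single bond. N3-N6 is drawn double in the azide and double again in the product.

Now the molecules. One partner is trimethylsilyl azide, `C[Si](C)(C)N=[N+]=[N-]`, with labels `C[Si](C)(C)[N:7]=[N+:3]=[N-:6]`. Its three nitrogens make a chain: N7 carries the silicon, N3 is the middle atom with the formal positive charge, and N6 is the terminal atom with the formal negative charge. The silicon bears three methyl groups, and N7 is its fourth neighbour.

The other partner is isobutene, `C=C(C)C`, with labels `C[C:2](C)=[CH2:4]`. Its double bond joins C2 to C4. C2 bears two methyl groups and no hydrogen; C4 is a methylene end with two hydrogens and no other substituent.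

At the transition state, N7, N3, N6, C2 and C4 form a ring of five atoms.

The product is `CC1(C)CN([Si](C)(C)C)N=N1`, with labels `C[Si](C)(C)[N:7]1[N:3]=[N:6][C:2](C)(C)[CH2:4]1`. It is a five-membered ring with three nitrogens in a row and two carbons, and the ring runs N7, N3, N6, C2, C4 and back to N7. It carries no formal charges. The trimethylsilyl group stays on N7, which is now a ring nitrogen with C4 as one neighbour and N3 as the other. Both methyl groups stay on C2, now a saturated ring carbon standing between N6 and C4. C4 remains a methylene group, now a ring member between C2 and N7.

For this reaction's class there is a card, counted over 46 reactions that we computed ourselves; as drawn, each is a 1,3-dipolar cycloaddition of an azide to an alkene, and each has a path that joins its two ends; all of them are computed here along the path that bonds the substituted carbon of the alkene to the terminal nitrogen of the azide, and pair an azide with a 1,1-disubstituted alkene. A barrier counts from the separated molecules; all energies are electronic, at ωB97M-V/def2-TZVP//B3LYP-D3(BJ)/def2-SVP in the gas phase. From 15.7 kcal/mol to 22.0 kcal/mol run the middle eight tenths of the card's barriers; the median of all is 19.2 kcal/mol. With each member left out in turn, the median of the others misses its barrier by 2.5 kcal/mol on the mean and comes within two kcal/mol for 33% of them. The card's estimate for this reaction, made without it, comes to 19.2 kcal/mol. Calculated, the barrier is 24.8 kcal/mol. That lies over the upper end of the span of the card's middle eight tenths. The estimate missed by 5.6 kcal/mol, too low; that is larger than the card's mean error of 2.5 kcal/mol. At the saddle point, N7-C4: between 2.02 Å and 2.18 Å in eight of ten of the card's reactions, 2.14 Å by the card's estimate, 2.12 Å in the calculation; N6-C2: between 2.14 Å and 2.28 Å in eight of ten of the card's reactions, 2.19 Å by the card's estimate, 2.13 Å in the calculation. Judged by how far the bond changes have come, the transition state is early.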